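Five atoms make up the ring at the saddle point of this step, and the drawn reaction shows where each of them comes from: `FC(F)(F)[C:1]#[N+:5][O-:4].O=C1C=C(Br)C(=O)[CH:6]=[CH:9]1>>O=C1C=C(Br)C(=O)[C@H:6]2[C:1](C(F)(F)F)=[N:5][O:4][C@@H:9]12`. Three of the five, C1, N5 and O4, are the chain of the nitrile oxide `[O-:4][N+:5]#[C:1]C(F)(F)F`. C1 carries the trifluoromethyl group and is triple-bonded to N5; N5 bears the formal plus charge and O4, at the other end, the formal minus charge. The remaining two, C6 and C9, come from the bromoquinone `O=C1[CH:9]=[CH:6]C(=O)C(Br)=C1`. That is a six-membered carbon ring with two carbonyl groups across the ring from each other and two carbon-carbon double bonds between them. One double bond has the bromine on it. The other one, C6-C9, has a hydrogen on each carbon, and that is the one the nitrile oxide adds across.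

With an unsymmetrical quinone like this one, a chemist at the drawing board asks two things: which double bond reacts, and which way round the ends add. The product `O=C1C(Br)=CC(=O)[C@@H:9]2[O:4][N:5]=[C:1](C(F)(F)F)[C@H:6]12` answers both. The brominated double bond is still there, untouched. C1 is now bonded to C6, the carbon beside the carbonyl group that also has the bromine-bearing carbon as its neighbour. O4 is now bonded to C9, the carbon beside the other carbonyl group. Walking round from C1 gives N5, O4, C9, C6 and back to C1, a five-membered ring that shares the C6-C9 edge with the six-membered ring. C1 keeps its trifluoromethyl group and has a double bond to N5. N5 and O4 are still joined by a single bond, and both are now neutral as drawn. C6 and C9 each keep their hydrogen, and every atom of both starting molecules is in the product.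

No structure was relaxed in a solvent: each number there rests on single points at the gas-phase geometries and is set against the gas phase; energies are electronic, at B3LYP-D3(BJ)/def2-SVP, the barrier counted from the complex of the two partners; 0.5 kcal/mol or less counts as about the same. The calculation gives this step a barrier of 12.5 kcal/mol in the gas phase. Acetonitrile lowers the barrier by 0.3 kcal/mol in the conductor-like model and lowers it by 0.2 kcal/mol in SMD: both count as about the same as in the gas phase. Toluene lowers the barrier by 0.1 kcal/mol in the conductor-like model and raises it by 0.4 kcal/mol in SMD: both count as about the same as in the gas phase. Between the two solvents in the conductor-like model the barrier differs by 0.2 kcal/mol, which counts as about the same. Charges are IAO charges. The labelled atoms are C1, N5 and O4 of the nitrile oxide and C6 and C9 of the quinone ring: C1-C6 and O4-C9 form, C1-N5 drops to a double bond, C6-C9 drops to a single bond, and O4-N5 is drawn single on both sides. At the transition state the labelled atoms bear 0.18 e less charge, signs aside, than at the reactant end of the path. Take 100 steps computed alike whose labelled atoms bear over 0.10 e less charge, signs aside, at the transition state: acetonitrile in the conductor-like model lowers the barrier in 30 of them, leaves it about the same in 35 and raises it in 35; this step is among the 35 with about the same barrier; in SMD acetonitrile leaves this step's barrier about the same.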